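`COC(=O)[N:6]=[N+:3]=[N-:7].CCC[CH:2]=[CH2:5]`

The question is which bonds change between the labelled atoms when this azide adds to this alkene, and where the barrier of the step stands in its class. On the azide, N6 carries a methyl ester group through its carbonyl carbon; on the alkene, C2 carries a propyl chain and one hydrogen, and C5 is a methylene end: `COC(=O)[N:6]=[N+:3]=[N-:7].CCC[CH:2]=[CH2:5]>>CCC[C@@H:2]1[N:7]=[N:3][N:6](C(=O)OC)[CH2:5]1`. As drawn, from left to right, this step is a 1,3-dipolar cycloaddition of an azide to an alkene. The azide is a chain of three nitrogens, N6, N3 and N7, drawn with a formal positive charge on N3 and a formal negative charge on N7. The alkene has its double bond between C2 and C5. Two bonds form: N6-C5 joins the nitrogen bearing the ester group to the methylene end, and N7-C2 joins the other end of the azide to the carbon bearing the propyl chain. C5-C2 drops to a single bond, and N6-N3 drops to a single bond. The product is a five-membered ring of C2, N7, N3, N6 and C5, drawn with a double bond between N7 and N3 and with no formal charges. In it, C2 is a stereocentre bearing the propyl chain, a hydrogen, N7 and C5, drawn with one configuration. The geometries are those optimised in the gas phase, and a solvent model enters by single-point energies on them; barriers are heights above the separated molecules; all barriers rest on electronic energies from B3LYP-D3(BJ)/def2-SVP. For this step a barrier of 13.6 kcal/mol in the gas phase stands beside one of 13.9 kcal/mol in a conductor-like polarizable continuum model of toluene, and the shift is +0.3 kcal/mol. Across the 759 steps counted in this class, the barrier shifts by a median of +0.9 kcal/mol, in eight of ten steps by +0.4 kcal/mol to +1.6 kcal/mol; this step, itself counted, lies below that span. Turning to a further step of this class, to get the barrier in the conductor-like model of toluene, add 0.9 kcal/mol to the one in the gas phase; the margin that goes with the estimate is 0.7 kcal/mol, the span's greatest distance from the median; the margin is on the shift alone, not on how true the continuum model is; the margin of this class is larger than half of its median shift (0.7 kcal/mol against 0.9 kcal/mol): in eight of ten counted steps the barrier shifts the same way, by +0.4 kcal/mol at one end and +1.6 kcal/mol at the other. On the present step 13.6 kcal/mol plus 0.9 kcal/mol comes out at 14.5 kcal/mol; in the conductor-like model of toluene the calculation finds 13.9 kcal/mol; the gap, 0.6 kcal/mol, lies inside the margin; with nothing added the gap would be 0.3 kcal/mol: on this step the rule does worse than leaving the barrier as it is; the margin goes by the span's longer side, so a step past the end that lies nearer the median may still be inside it. With the geometries unchanged, a better level, ωB97M-V/def2-TZVP, gives this step a gas-phase barrier of 20.7 kcal/mol.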